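The forecaster could see the structures and the bonds that change. It could see no number of the calculation. Here is the drawing: `C/N=c1/c2c(n(c([nH]2)=O)C)n([cH:9][n:1]1)C.c1cc(F)ccc1[CH2:3][Br:7]>>c1(F)ccc([CH2:3][n+:1]2/c(c3c(n(C)c(=O)[nH]3)n([cH:9]2)C)=N\C)cc1.[Br-:7]`. The step is a halide displacement at carbon by the ring nitrogen of a pyridine-type ring. I read it off the drawing: N1 forms a new bond to C3, and C3-Br7 breaks. The two neutral reactants give a cation and a bromide anion. For now I stay with the forecaster's thinking.

The forecaster reasoned that the separating charges would have to be paid for by attraction inside the ion pair. It expected this to cost energy. It thought the ring around N1 would be rich in electrons. It expected the exocyclic imine and the methylated ring nitrogen to push density toward N1, but it was mistaken about the imine, which is joined to N1 through its carbon and pulls density away. It expected the cation to spread its charge over the fused rings. It expected the benzylic carbon to help at the transition state, and it expected bromide to leave easily. It argued that contacts between the partners would have to be partly given up. Those contacts should work against the reaction. From all this the forecaster inferred a figure for the barrier.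

It then turned to the two lengths. It expected C3-Br7 to be stretched beyond its normal length at the transition state. It reasoned that ionic separation would need that. It expected N1-C3 to stay longer than a finished bond. The forecaster reasoned that a benzylic transition state would be loose.

I turn to the calculation. Both energies and geometries are those of OrbMol v2, which is a neural network potential. Barriers count from the complex of both partners, in gas-phase electronic energy, except where stated.

How high is the barrier? The calculation yields a barrier of 42.6 kcal/mol. The blind forecast of 17.0 kcal/mol for the barrier lay 25.6 kcal/mol too low. The path was traced from one initial conformer.

I commit to that and move to the shape. I begin with the angle. The three reacting atoms stand with N1-C3-Br7 at 163° at the saddle.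

Next I want the bonds themselves. Wiberg bond orders and charges were taken from GFN2-xTB. The two bonds drawn as changing show N1-C3 with a bond order of 0.40 in the transition structure and C3-Br7 with a bond order of 0.41. Inside the ring I note N1-C9 with a bond order of 1.58.

Now the distances, one bond at a time. I take the bond to bromine. I write down a C3-Br7 distance of 1.96 Å at the reactant end of the path. Beside it I set a C3-Br7 distance of 2.63 Å in the transition state. The forecast of 2.50 Å for C3-Br7 came out 0.13 Å too short.

One item remains, the new bond to nitrogen. The product gives me an N1-C3 distance of 1.48 Å in the path's last minimum. Against that I place an N1-C3 distance of 1.92 Å at the transition state. The forecast of 2.12 Å for N1-C3 came out 0.20 Å too long. The potential was trained to match ωB97M-V with def2-TZVPD.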